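`CC/[C:5](C(=[OH+])[CH:9]=[CH2:7])=[CH:1]\C(F)(F)F`

Take nothing on trust, and begin with what the drawing itself says. C1 carries a trifluoromethyl group and one hydrogen, and it is doubly bonded to C5. C5 carries an ethyl group and, as its third neighbour, the carbonyl carbon, whose oxygen is protonated and holds the formal positive charge. That unlabelled carbon also carries C9, which bears one hydrogen and is doubly bonded to C7, a methylene end. So the cation holds two carbon-carbon double bonds, one on either side of the protonated carbonyl group. The reaction as drawn is `CC/[C:5](C(=[OH+])[CH:9]=[CH2:7])=[CH:1]\C(F)(F)F>>CC[C:5]1=C(O)[CH+:9][CH2:7][C@H:1]1C(F)(F)F`. As drawn, from left to right, this step is a Nazarov cyclisation.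

Now compare the two sides atom by atom. One bond forms, C7-C1, and it closes a ring. The product as drawn holds a five-membered ring. In the drawing, C5-C1 drops to a single bond, and so does C7-C9. C5 still bears its ethyl group and is now doubly bonded to the carbon that bears the hydroxyl group. The formal positive charge stands on C9, and C1 is drawn as a stereocentre.

Distances and energies have to come from the calculation, and two conventions apply to them. Barriers are counted from the minimum at the reactant end of the path; unless something else is named they are given in electronic energy, in the gas phase, at B3LYP-D3(BJ)/def2-SVP. The bond orders are of Wiberg's kind, in the IAO basis.

Take C7 and C1, the two atoms of the new bond. How far apart do they stand? At 4% of the stretch of the path in which the bonds change the electronic energy at B3LYP-D3(BJ)/def2-SVP in the gas phase is 5.9 kcal/mol above the minimum at the reactant end of the path, with C7-C1 at 2.67 Å (bond order 0.09).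

Where does the transition state lie? The transition state comes at 48% of the stretch of the path in which the bonds change.

How high does that transition state stand? The calculation gives a barrier of 12.2 kcal/mol in electronic energy above the minimum at the reactant end of the path at B3LYP-D3(BJ)/def2-SVP in the gas phase. Beside it stands a barrier of 13.5 kcal/mol in electronic energy above the minimum at the reactant end of the path at ωB97M-V/def2-TZVP//B3LYP-D3(BJ)/def2-SVP in the gas phase.

Early or late, then, by the bond change? Judged by how far the bond change has come at the transition state, 36% (under 40% early, over 60% late), the transition state is early; the per cent of the stretch says where it lies on the way, which is another measure.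

And where on the stretch has C7-C1 reached its halfway mark? C7-C1 is half changed at 58% of the stretch of the path in which the bonds change. The path has a single stage.

What then of C7 and C1, once the energy is back down? At 73% of the stretch of the path in which the bonds change the electronic energy at B3LYP-D3(BJ)/def2-SVP in the gas phase is 5.0 kcal/mol above the minimum at the reactant end of the path, with C7-C1 at 1.88 Å (bond order 0.73). The point at 73% of that stretch is not the path's end: its energy stands 21.9 kcal/mol above the minimum at the product end of the path. The step has a reaction energy of -16.9 kcal/mol in electronic energy between the minima at the two ends of the path at B3LYP-D3(BJ)/def2-SVP in the gas phase.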